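Let us put the ring of five atoms on the board, with the ethyl member as our drawing: `CC[C:5]#[N+:8][O-:4].CCO[C:1]#[CH:6]>>CCO[c:1]1[o:4][n:8][c:5](CC)[cH:6]1`. Going round it we meet C5, N8, O4, C1 and C6. Two new bonds close it, C5-C6 and O4-C1, and both form in the same step. On the left of the arrow, C5, N8 and O4 belong to one molecule, `CC[C:5]#[N+:8][O-:4]`, with a plus charge on N8 and a minus charge on O4. C1 and C6 belong to the other, `[CH:6]#[C:1]OCC`, joined by a triple bond, with the ethoxy group on C1 and a hydrogen on C6. On the right stands the five-membered ring of `CCO[c:1]1[cH:6][c:5](CC)[n:8][o:4]1`, still carrying the ethoxy group on C1.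

All eight members share this much. What differs is the group on C5, bonded directly to a reacting atom, while the partner with the triple bond stays the same. We can sort the groups as drawn. Ethyl, methyl in `C[C:5]#[N+:8][O-:4]` and isopropyl in `CC(C)[C:5]#[N+:8][O-:4]` are open saturated groups. Cyclopropyl in `[O-:4][N+:8]#[C:5]C1CC1` puts a three-membered ring on C5, and vinyl in `C=C[C:5]#[N+:8][O-:4]` puts a carbon-carbon double bond there. The last set has a benzene ring on C5 with one fluorine: 4-fluorophenyl in `[O-][N+]#Cc1ccc(F)cc1`, 3-fluorophenyl in `[O-][N+]#Cc1cccc(F)c1` and 2-fluorophenyl in `[O-][N+]#Cc1ccccc1F`.

So we have two open questions. How high is the barrier for each group, and what else changes from one member to the next?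

The setting, unless another is named: electronic energy, ωB97M-V/def2-TZVP//B3LYP-D3(BJ)/def2-SVP, the gas phase, with a barrier measured from the separated molecules.

We begin where we drew, and the calculation finds a barrier for the ethyl member of 13.1 kcal/mol in electronic energy above the separated molecules at ωB97M-V/def2-TZVP//B3LYP-D3(BJ)/def2-SVP in the gas phase. Turning to the next two groups, the barrier in electronic energy above the separated molecules at ωB97M-V/def2-TZVP//B3LYP-D3(BJ)/def2-SVP in the gas phase for the cyclopropyl member, 12.2 kcal/mol, is lower than that for the methyl member, 13.5 kcal/mol. For the next pair, the barrier in electronic energy above the separated molecules at ωB97M-V/def2-TZVP//B3LYP-D3(BJ)/def2-SVP in the gas phase for the vinyl member, 13.2 kcal/mol, and that for the 4-fluorophenyl member, 13.1 kcal/mol, are about the same. The remaining open group comes in with a barrier for the isopropyl member of 12.8 kcal/mol in electronic energy above the separated molecules at ωB97M-V/def2-TZVP//B3LYP-D3(BJ)/def2-SVP in the gas phase. For the two remaining fluorine positions, the barrier in electronic energy above the separated molecules at ωB97M-V/def2-TZVP//B3LYP-D3(BJ)/def2-SVP in the gas phase for the 2-fluorophenyl member, 13.1 kcal/mol, and that for the 3-fluorophenyl member, 13.0 kcal/mol, are about the same. Across all eight we have a range of 1.3 kcal/mol between the lowest and the highest value of the barrier in electronic energy above the separated molecules at ωB97M-V/def2-TZVP//B3LYP-D3(BJ)/def2-SVP in the gas phase in the series.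

Which other quantity changes from member to member? We look from the two partners across to the product: in rising order of the reaction energy in electronic energy between the separate, relaxed molecules of the two sides at ωB97M-V/def2-TZVP//B3LYP-D3(BJ)/def2-SVP in the gas phase: the 3-fluorophenyl member, -94.9 kcal/mol, and the 2-fluorophenyl member, -94.7 kcal/mol, and the 4-fluorophenyl member, -94.6 kcal/mol, and the cyclopropyl member, -94.5 kcal/mol, and the vinyl member, -94.5 kcal/mol, and the isopropyl member, -94.0 kcal/mol, and the ethyl member, -93.9 kcal/mol, and the methyl member, -93.9 kcal/mol, about the same.

Now the saddle point itself. How far have C5-C6 and O4-C1 come there? The bond orders are of Wiberg's kind, in the IAO basis, at B3LYP-D3(BJ)/def2-SVP. The transition state is early in all eight members. Back at our drawing, on average the two forming bonds stand at 17% of their change in bond order at the transition state of the ethyl member.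

How evenly do the two bonds change, and at what distances? We take two groups that stand alone in our sorting. The optimised structure with the cyclopropyl group has lengths of 2.18 Å for C5-C6 and 2.62 Å for O4-C1 at the transition state of the cyclopropyl member, with a synchronicity of 0.70 at the transition state of the cyclopropyl member. The one with the vinyl group has lengths of 2.13 Å for C5-C6 and 2.85 Å for O4-C1 at the transition state of the vinyl member, with a synchronicity of 0.58 at the transition state of the vinyl member.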